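`COc1cccc([CH2:7][CH2:5][S@+:8](C)[CH2-:9])c1`

What does the step drawn here make and break, and what margin belongs to a further step of its class?

H7-C9 has to be made, and H7-C7 and C5-S8 have to be broken, in `COc1cccc([CH2:7][CH2:5][S@+:8](C)[CH2-:9])c1>>C[S:8][CH3:9].COc1cccc([CH:7]=[CH2:5])c1`. The step drawn here, read from left to right, is an alpha',beta elimination of a free sulfonium ylide over five centres, the ylide carbon taking the beta hydrogen, giving an alkene and a sulfide.

The reactant, `[CH2-:9][S@@+:8](C)[CH2:5][CH2:7]c1cccc(OC)c1`, has a formal positive charge on S8 and a formal negative charge on C9, a methylene end with two hydrogens. S8 carries three carbons, namely C9, a methyl group and C5, and it is drawn as a stereocentre. C5 is a methylene carbon that links S8 to C7. C7 is a benzylic carbon: it holds H7, one further hydrogen and the benzene ring, and that ring has a methoxy group meta to the chain. H7 passes from C7 to C9, which becomes a methyl group on S8. S8 leaves C5 and ends up neutral in one product, dimethyl sulfide, `CSC`, where its two methyl groups are alike and the stereocentre is gone. C7-C5 rises to a double bond in the other product, meta-methoxystyrene, `[CH2:5]=[CH:7]c1cccc(OC)c1`, a vinyl group on the ring with C5 as its terminal methylene and C7 bearing one hydrogen.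

The comparison is of electronic energies in the gas phase; by reaction energy is meant the difference between the separate, relaxed molecules of the two sides; one set of geometries, optimised at B3LYP-D3(BJ)/def2-SVP, serves both levels. At B3LYP-D3(BJ)/def2-SVP this step's reaction energy is -33.4 kcal/mol; at B3LYP-D3(BJ)/def2-TZVP it is -30.8 kcal/mol: a shift of +2.6 kcal/mol. Within the class, over 50 counted steps, the shift has a median of +2.0 kcal/mol, eight of ten from +0.7 kcal/mol to +2.6 kcal/mol; this step, one of those counted, lies at the upper end of that span. For a further step of this class, its reaction energy at B3LYP-D3(BJ)/def2-SVP plus 2.0 kcal/mol stands for the one at B3LYP-D3(BJ)/def2-TZVP, usually to within 1.3 kcal/mol, as far as that span reaches from the median; the margin tells how well the one level can stand in for the other in this class, not how accurate either is. This step by the rule: -33.4 kcal/mol plus 2.0 kcal/mol comes to -31.4 kcal/mol; at B3LYP-D3(BJ)/def2-TZVP the calculation gives -30.8 kcal/mol; the difference, 0.6 kcal/mol, is inside the margin.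

How often such an estimate holds was counted on some computed cases of the class; for further cases it may hold less often.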